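What could the forecaster see, and what not? The structures and the list of changing bonds lay open to it, while every number of the calculation stayed hidden. The step as drawn is `[H]/[N:1]=[C:8](\ON)[CH2:3]N>>NO[CH:8]1[NH:1][CH:3]1N`.

On the left stands an open chain. N1 is doubly bonded to C8, C8 carries the aminooxy group and is joined to C3, and C3 bears an amino group and, among its hydrogens, H3. On the right, C3, C8 and N1 make up a three-membered ring, and the former H3 sits on C8. Reading across, C8-H3 forms, C3-N1 forms, C3-H3 breaks, and C8-N1 drops to a single bond.

What has to be known about this change? The height of the barrier, the two distances to the travelling hydrogen, and the place of the saddle point along the path. The forecaster reasoned that a hydrogen shift between adjacent atoms would be costly. It expected H3 to sit bridging C3 and C8, only partly bonded to each. N1 would have to bend toward C3 at the same moment to close the ring. The forecaster judged that the barrier would carry both costs at once. It expected the product to lie well above the reactant because a strong double bond and a conjugated imine would be traded for a three-membered ring. The forecaster concluded that such a climb would place the transition state late. It expected the new C8-H3 bond to be nearly formed and the old C3-H3 bond to be stretched by then. C8-H3 should be the shorter of the two distances.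

Now the energies, and a convention is needed for them: what follows is electronic energy at ωB97M-V/def2-TZVP on geometries from B3LYP-D3(BJ)/def2-SVP in the gas phase wherever nothing else is named, with each barrier counted from the minimum at the reactant end of the path. What does the ring cost overall? The calculation arrives at a reaction energy of 21.2 kcal/mol in electronic energy between the minima at the two ends of the path at ωB97M-V/def2-TZVP//B3LYP-D3(BJ)/def2-SVP in the gas phase. And how high is the pass on the way there? The computed path has a barrier of 77.0 kcal/mol in electronic energy above the minimum at the reactant end of the path at ωB97M-V/def2-TZVP//B3LYP-D3(BJ)/def2-SVP in the gas phase. The blind forecast of 62.0 kcal/mol for the barrier in electronic energy above the minimum at the reactant end of the path at ωB97M-V/def2-TZVP//B3LYP-D3(BJ)/def2-SVP in the gas phase was 15.0 kcal/mol too low.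

Is the top of that pass a genuine saddle? The optimised structure has a single imaginary frequency of 392i cm-1. Which motion carries it? In that mode, C3-H3 makes up 90% of the stretching of the three forming and breaking bonds in the imaginary mode, and C8-H3 makes up 8% of the stretching of the three forming and breaking bonds in the imaginary mode.

How firmly is the former H3 attached to C8? The optimised geometry gives a C8-H3 distance of 1.10 Å at the product end of the path and a C8-H3 distance of 1.18 Å at the transition state. The forecast of 1.32 Å for C8-H3 was 0.14 Å too long.

And how far has H3 moved off C3? Here the path holds a C3-H3 distance of 1.11 Å at the reactant end of the path and a C3-H3 distance of 1.72 Å at the transition state. The forecast of 1.42 Å for C3-H3 was 0.30 Å too short.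

The ring bond still needs asking about. Its distances are a C3-N1 distance of 2.52 Å and a C3-N1 distance of 1.49 Å at the product end of the path.

How much has the bonding changed? A convention is needed here too: bond orders are Wiberg bond orders in the IAO basis and charges are IAO charges, at B3LYP-D3(BJ)/def2-SVP. The structure carries a bond order of 0.69 for C8-H3 at the transition state, a bond order of 0.19 for C3-H3 and a bond order of 0.29 for C3-N1. The old double bond stands at a bond order of 1.43 for C8-N1. Bond by bond, C8-H3 has covered 75% of the way to its product bond order, and C3-N1 has covered 30% of the way to its product bond order. For the breaking bond, C3-H3 has covered 80% of the way to its product bond order. The calculation adds a synchronicity of 0.74 at the transition state. The three forming and breaking bonds have made 61% of their change in bond order on average at the transition state. The blind forecast that the transition state would be late holds: this is a late transition state.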